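We begin with the frontier orbitals of the two molecules on the board, and for that we write the step down: `C[C:7](C)=[S+:3][O-:8].Clc1cccc([C:1]#[CH:5])c1>>C[C:7]1(C)[S:3][O:8][CH:5]=[C:1]1c1cccc(Cl)c1`. Partner A is `C[C:7](C)=[S+:3][O-:8]`, which bears S3, C7 and O8, and partner B is `[CH:5]#[C:1]c1cccc(Cl)c1`, which bears C1 and C5. Partner A brings the HOMO of partner A at -6.4 eV at B3LYP-D3(BJ)/def2-SVP and the LUMO of partner A at -1.8 eV at B3LYP-D3(BJ)/def2-SVP. Partner B brings the HOMO of partner B at -6.7 eV at B3LYP-D3(BJ)/def2-SVP and the LUMO of partner B at -1.4 eV at B3LYP-D3(BJ)/def2-SVP. Which partner's HOMO lies closer to the other's LUMO? The gap from the HOMO of partner A to the LUMO of partner B at B3LYP-D3(BJ)/def2-SVP, 5.0 eV, and the gap from the HOMO of partner B to the LUMO of partner A at B3LYP-D3(BJ)/def2-SVP, 5.0 eV, are about the same.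

As drawn, from left to right, this step is a 1,3-dipolar cycloaddition of a sulfine (a thiocarbonyl oxide) to an alkyne.

Now let us read the drawing. C7 carries two methyl groups and is double-bonded to S3, and S3 bears O8. C1 carries the ring with the chlorine, and it is triple-bonded to C5, the terminal carbon with its hydrogen. Two bonds form: C7-C1 and O8-C5. C7-S3 drops to a single bond, and C1-C5 ends up as the double bond of the product, a five-membered ring.

Bond orders are Wiberg bond orders in the IAO basis and charges are IAO charges, at B3LYP-D3(BJ)/def2-SVP. What does the structure at the top of the path look like? How far has each new bond come there, and what has become of the bonds already present? The calculation locates a saddle point with a single imaginary frequency of 469i cm-1, and its geometry has 2.49 Å for C7-C1 and 1.88 Å for O8-C5 at the transition state. The bond order of C7-C1 at the transition state, 0.24, is smaller than that of O8-C5, 0.44. C7-C1 has covered 24% of the way to its product bond order at the transition state, and O8-C5 has covered 40% of the way to its product bond order. The bonds of the two partners stand at a bond order of 1.34 for C7-S3, a bond order of 2.37 for C1-C5 and a bond order of 1.08 for S3-O8.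

Where on the path are we? On average the two forming bonds stand at 32% of their change in bond order, and this is an early transition state. We also note that the path runs in one stage.

Does charge pass between the partners on the way up? Partner A has given up 0.06 e of charge at the transition state, and partner B has taken up 0.06 e of charge at the transition state.

How high is this point, and where does the step end? The setting, unless another is named: electronic energy, ωB97M-V/def2-TZVP//B3LYP-D3(BJ)/def2-SVP, the gas phase, with a barrier measured from the separated molecules. The climb comes out as a 23.2 kcal/mol barrier at ωB97M-V/def2-TZVP//B3LYP-D3(BJ)/def2-SVP in the gas phase, in electronic energy, above the separated molecules. At the far end of the step stands a -45.4 kcal/mol reaction energy at ωB97M-V/def2-TZVP//B3LYP-D3(BJ)/def2-SVP in the gas phase, in electronic energy, between the separate, relaxed molecules of the two sides.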